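`COC(=O)C[c:1]1[n:5][n:8][cH:7][n:6][n:11]1.CO[C:2]#[CH:4]`

Notes for later, on this tetrazine step. On the tetrazine, ring carbon C1 carries a methylene, and that methylene carries the methyl ester group; the other ring carbon, C7, carries a hydrogen. The ring runs C1, N5, N8, C7, N6, N11 and back to C1, six atoms, so each carbon has two nitrogen neighbours: N5 and N11 on C1, N8 and N6 on C7. In the alkyne, C2 carries the methoxy group through its oxygen, and the terminal carbon C4 carries a hydrogen. The full reaction as drawn: `COC(=O)C[c:1]1[n:5][n:8][cH:7][n:6][n:11]1.CO[C:2]#[CH:4]>>COC(=O)C[C@@:1]12[N:5]=[N:8][C@@H:7]([N:6]=[N:11]1)[CH:4]=[C:2]2OC`. The step drawn here, read from left to right, is a Diels-Alder reaction of an azine with an alkyne. The pairing is C1 with C2 and C7 with C4: the alkyne carbon with the methoxy group meets the ring carbon with the ester side chain, and the alkyne carbon with the hydrogen meets the ring carbon with the hydrogen. C1-C2 forms and C7-C4 forms, two new carbon-carbon single bonds. In the old ring, C1-N5, C1-N11, N8-C7 and N6-C7 drop to a single bond, and N5-N8 and N11-N6 rise to a double bond. C2-C4 drops from a triple to a double bond. New in the product is a bicycle: C1 and C7 are bridgeheads linked by three two-atom bridges, N5-N8, N11-N6 and C2-C4. C1 now bears the methylene of the ester side chain, N5, N11 and C2; C7 bears its hydrogen, N8, N6 and C4. Electronic energies in the gas phase, barriers from the separated molecules; both levels on geometries from B3LYP-D3(BJ)/def2-SVP. This step's barrier is 9.0 kcal/mol at B3LYP-D3(BJ)/def2-SVP and 16.7 kcal/mol at ωB97M-V/def2-TZVP: it moves by +7.7 kcal/mol. The moves of 182 steps computed alike in its class have the median +4.5 kcal/mol; eight of ten moves range from +3.6 kcal/mol to +5.9 kcal/mol: this step lies over the upper end of that span. A next step of this class computed alike: its barrier at B3LYP-D3(BJ)/def2-SVP plus the class's median, give or take 1.4 kcal/mol, is what to expect at ωB97M-V/def2-TZVP: it held in eight of ten or more of these steps. Before anything is added, this step's two barriers stand 7.7 kcal/mol apart; the sum with the median, 13.5 kcal/mol, is 3.2 kcal/mol off, outside the allowance. This step is one of the 182 steps counted.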